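Put yourself in the forecaster's seat, with only the two drawings in front of you. The forecaster thought at once of a shift of one carbon along the cyano group. The reactant is `[N:1]#[C:5][C@@H:9]1C[C@@H]1C=O`, a three-membered carbon ring that carries a cyano group on C9 and an aldehyde group on the neighbouring ring carbon. The product is `[C-:5]#[N+:1][C@@H:9]1C[C@@H]1C=O`, with the same ring and the same aldehyde. What has to change? C9-C5 breaks and C9-N1 forms, and nothing else in the drawing is touched. The three reacting atoms, C9, C5 and N1, make up a ring of three atoms at the transition state.

How did the forecaster get from there to its guesses? The forecaster pictured a bridged triangle in which C9 would be partly bonded to both ends of the cyano group. It reasoned that the old bond to carbon would have to be given up before the new bond to nitrogen could pay anything back, so it expected a demanding climb. The forecaster argued that the ring carbon would be a good migrating group, and it reasoned that this should take something off the climb. The aldehyde was thought to be a spectator that might add a trifle at the very limit.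

And the geometry? The forecaster expected both partial bonds to be stretched beyond ordinary single bonds. It thought that the bond to carbon should be the more stretched of the two, because nitrogen was thought to be the smaller partner. On the position of the saddle point, the forecaster assumed a pull toward the product side, but it reasoned that the even bridging would keep the transition state central.

Now you turn to the calculation, geometry to begin with. You start from C9-C5 at 1.44 Å at the reactant end of the path. At the saddle point the calculation gives C9-N1 at 1.83 Å and C9-C5 at 1.70 Å at the transition state. The new bond settles with C9-N1 at 1.40 Å at the product end of the path. As for the course of the path, the path runs in one stage.

How far has each bond come when the top is reached? A word on the yardstick: the bond orders are of Wiberg's kind, in the IAO basis and the charges are IAO charges, at B3LYP-D3(BJ)/def2-SVP. With that yardstick the calculation gives a C9-N1 bond order of 0.44 at the transition state and a C9-C5 bond order of 0.63. Expressed as progress, the two forming and breaking bonds have made 42% of their change in bond order on average.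

What do the charges say about the bridging carbon? The calculation puts -0.15 e on C9 at the reactant end of the path, and then -0.02 e on C9 at the transition state.

Now you need the energy, and a convention comes with it: unless something else is named, an energy here is an electronic energy at M06-2X/def2-TZVP on geometries from B3LYP-D3(BJ)/def2-SVP in the gas phase, and a barrier is counted from the minimum at the reactant end of the path. How high is the top? The calculation gives a 62.3 kcal/mol barrier in electronic energy above the minimum at the reactant end of the path at M06-2X/def2-TZVP//B3LYP-D3(BJ)/def2-SVP in the gas phase. For the whole step it gives a reaction energy of 21.2 kcal/mol in electronic energy between the minima at the two ends of the path at M06-2X/def2-TZVP//B3LYP-D3(BJ)/def2-SVP in the gas phase.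

That leaves the guesses, one at a time. On the height of the climb, the blind forecast of 58.0 kcal/mol for the barrier in electronic energy above the minimum at the reactant end of the path at M06-2X/def2-TZVP//B3LYP-D3(BJ)/def2-SVP in the gas phase came out 4.3 kcal/mol too low. On the new bond, the blind forecast of 1.84 Å for C9-N1 at the transition state came out 0.01 Å too long, which counts as a hit. On the old bond, the forecast of 1.92 Å for C9-C5 came out 0.22 Å too long. On where the saddle point lies along the path, the blind forecast that the transition state would be central holds: this is a central transition state.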